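Here is the step as drawn: `O=C(O)[C@@H]1O[C@@H](OCCN2C(=O)CCC2=O)[C@@H](O)[C@@H](O)[C@@H]1[OH:6].Cn1cc[n+:8]([C:7](C)=O)c1.CC(C)[C:9](=[O:5])[O-:3]>>C[C:7](=O)[O:6][C@H]1[C@H](O)[C@H](O)[C@H](OCCN2C(=O)CCC2=O)O[C@H]1C(=O)O.CC(C)[C:9](=[O:5])[OH:3].Cn1cc[n:8]c1`. Look with me at what sits on the reacting atoms. The substrate is a six-membered ring with one oxygen in the ring. O6 is a hydroxyl oxygen on that ring, carrying H6, and its ring carbon stands next to the ring carbon that bears the carboxylic acid group. C7 is a carbonyl carbon in the acetyl methylimidazolium: it carries a methyl group and is joined to N8, the ring nitrogen with the formal positive charge. In the isobutyrate, O3 is the oxygen with the formal negative charge, and C9 holds it beside O5 and an isopropyl group.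

What has to change at these atoms? Compare the two sides of the arrow. O6-C7 forms and H6-O3 forms; C7-N8 breaks and O6-H6 breaks. On the right, O6 carries the acetyl group, O3 carries the former H6, and N8 is a neutral ring nitrogen. The drawing shows an acyl transfer from an acyl imidazolium ion to an alcohol, with a carboxylate taking the proton.

That leaves you with open questions. How long are these bonds at the saddle point, and what are their bond orders? What becomes of the carbon-oxygen bonds of the carboxylate? How high is the barrier, and where does the step end?

Begin with the bonds that the right side removes. What are they like in the reactant? The computed structure shows a C7-N8 distance of 1.45 Å at the start of the path and O6-H6 at 0.96 Å at the path's start. And the bonds that the right side adds? Across the arrow, the calculation finds O6-C7 at 1.36 Å at the path's product end and H6-O3 at 0.98 Å in the path's last minimum.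

Now turn to the transition state. The computed geometry has lengths of 1.94 Å for O6-C7 and 1.18 Å for H6-O3 and 1.50 Å for C7-N8 and 1.23 Å for O6-H6 at the transition state.

Next come the bond orders, and here bond orders are Wiberg values, computed with GFN2-xTB. For the bonds that the right side adds, you find an O6-C7 bond order of 0.33 at the saddle point and an H6-O3 bond order of 0.47. For the bonds that the right side removes, you find a C7-N8 bond order of 0.85 and an O6-H6 bond order of 0.35. What about the carboxylate? C9-O3 is drawn single and C9-O5 double on both sides of the arrow. Its carbon-oxygen bonds come out with a C9-O3 bond order of 1.33 and a C9-O5 bond order of 1.59.

So how high is the barrier? The neural network potential OrbMol v2 gave both energies and geometries. The potential imitates ωB97M-V with def2-TZVPD. Every electronic energy holds a correction from a small network taught on like steps at the potential's target DFT level. Note that energies are gas-phase electronic energy, counted from the minimum on the reactant side; at the reactant end the molecules form one complex. The step has an activation barrier of 11.6 kcal/mol. And where does it finish? The computation yields a -10.6 kcal/mol reaction energy between the two end minima, the products staying together as one complex. One arrangement and conformer of the partners was followed, and a lower one is not ruled out. Electronic energies hold no zero-point energy, and a hydrogen moves in this step. Not drawn is a hydrogen bond at the start, from a hydroxyl hydrogen of the substrate that stays on its atom to O5. A hydrogen bond that is not drawn joins a hydroxyl hydrogen that stays on its atom to a carbonyl oxygen (one bond from C7) at all three points. The path ends with the imidazole off the carbon, and a shallow adduct in between cannot be ruled out at the reference level.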